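`CC(C)(c1ccco1)[CH:7]=[O+:3][BH3-:8]`

Look at C7 first, and you find a carbon with one hydrogen and a neighbouring quaternary carbon that bears two methyl groups and a furan ring. That ring is five-membered, with one oxygen, and it is attached through the ring carbon next to that oxygen. C7 is drawn with a double bond to O3, and O3 is bonded to B8, a boron with three hydrogens, one of them named H8. Here is the whole step as drawn: `CC(C)(c1ccco1)[CH:7]=[O+:3][BH3-:8]>>CC(C)(c1ccco1)[CH2:7][O:3][BH2:8]`. The step drawn here, read from left to right, is a hydride shift from boron to carbon in the Lewis adduct of a borane and a carbonyl compound.

What are the two molecules? On the left you have an adduct with two formal charges, a positive one on O3 and a negative one on B8. On the right you have an ether-like chain in which O3 joins a methylene carbon to a boron with two hydrogens, and no atom carries a formal charge. How many molecules do you count? One stands on each side of the arrow. Which bond is new on the product side? C7-H8 forms, and that hydrogen is the second one on C7. Which bond is gone? B8-H8 breaks. What happens between C7 and O3? C7-O3 drops to a single bond.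

Throughout this class one molecule becomes another; both reaction energies are differences between the reactant and the product, each at its lowest located minimum, product side less reactant side; everything here is at B3LYP-D3(BJ)/def2-SVP in the gas phase, the geometries and harmonic frequencies too. For this step the calculation gives a reaction energy of -39.4 kcal/mol in electronic energy and of -36.7 kcal/mol with zero-point energy: its correction is +2.7 kcal/mol. Every vibration keeps some energy even at absolute zero, its zero-point energy; as many molecules leave as entered, and what changes is how stiff the vibrations are. Across all classes, over 14,077 computed steps in which one molecule becomes another (none larger than 26 non-hydrogen atoms), the median of the corrections is 0.0 kcal/mol and four in five fall between -0.9 kcal/mol and +1.8 kcal/mol; a step of an unknown class can go by its electronic reaction energy alone, give or take 1.8 kcal/mol. Narrowed to this class (253 counted steps) the median correction is +2.6 kcal/mol and four in five fall between +2.1 kcal/mol and +2.8 kcal/mol; the step told here stands inside that range. To estimate the reaction energy with zero-point energy of a further step of this class, add 2.6 kcal/mol to its electronic reaction energy and allow 0.5 kcal/mol (how far that range reaches from its median); it is the correction's spread that the margin measures: how accurate the reaction energy is at this level is another matter. Worked on this step, the rule by the count of molecules keeps -39.4 kcal/mol; computed: -36.7 kcal/mol; 2.7 kcal/mol apart, outside the count's margin of 1.8 kcal/mol. With the class's median instead, -39.4 kcal/mol plus 2.6 kcal/mol makes -36.8 kcal/mol, 0.1 kcal/mol away from the computed -36.7 kcal/mol, inside the class's margin of 0.5 kcal/mol; of the two the class's rule lands nearer.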